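`[CH:4]#[N+:9][NH-:1].C1CC1[C:8]#[CH:2]`

The bonds to be made are C4-C8 and N1-C2, and the reaction as drawn is `[CH:4]#[N+:9][NH-:1].C1CC1[C:8]#[CH:2]>>C1CC1[c:8]1[cH:4][n:9][nH:1][cH:2]1`. As drawn, from left to right, this step is a 1,3-dipolar cycloaddition of a nitrile imine to an alkyne. On the left stands the nitrile imine `[CH:4]#[N+:9][NH-:1]`: C4 carries one hydrogen and is triply bonded to N9, which bears a formal positive charge, and N9 is singly bonded to N1, which carries one hydrogen and a formal negative charge. Its partner is the terminal alkyne `[CH:2]#[C:8]C1CC1`, with the triple bond C8-C2; C2 carries one hydrogen and C8 the cyclopropyl group. On the right stands one neutral molecule, the pyrazole `[cH:4]1[n:9][nH:1][cH:2][c:8]1C1CC1`, a ring of five atoms in which N9 and N1 are neighbours. C4-C8 joins the carbon of the nitrile imine to the substituted alkyne carbon, and N1-C2 closes the ring at the terminal alkyne carbon. The cyclopropyl group stands on C8, between C4 and C2. As drawn, no atom loses a bonded partner: C4-N9 and C8-C2, triple on the left, stand as ring bonds on the right. The geometries come from B3LYP-D3(BJ)/def2-SVP and stay the same at both levels; reaction energies are differences between the separate, relaxed molecules of the two sides; the comparison is of electronic energies in the gas phase. This step's reaction energy is -108.0 kcal/mol at B3LYP-D3(BJ)/def2-SVP and -99.7 kcal/mol at B3LYP-D3(BJ)/def2-TZVP; that is a shift of +8.3 kcal/mol. In this class, with 384 steps counted, the median shift is +8.7 kcal/mol, with eight of ten between +7.9 kcal/mol and +10.2 kcal/mol; this step is among those counted and lies inside that span. Given a further step of the class, the class's rule gives its reaction energy at B3LYP-D3(BJ)/def2-TZVP as the one at B3LYP-D3(BJ)/def2-SVP plus 8.7 kcal/mol, give or take 1.5 kcal/mol, that span's farthest reach from its median; what the margin covers is the shift's spread among the counted steps, not the error of either level. Worked on this step, -108.0 kcal/mol plus 8.7 kcal/mol makes -99.3 kcal/mol; at B3LYP-D3(BJ)/def2-TZVP the calculation gives -99.7 kcal/mol; the difference, 0.4 kcal/mol, is inside the margin.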